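`O=[C:7]1[CH2:2][C:4](c2ccco2)=[CH:9][CH2:3][O:1]1>>O=[C:7]=[O:1].c1coc([C:4](=[CH2:2])[CH:9]=[CH2:3])c1`

`O=[C:7]1[CH2:2][CH:4]=[CH:9][CH2:3][O:1]1>>O=[C:7]=[O:1].[CH2:2]=[CH:4][CH:9]=[CH2:3]`

The two reactions drawn here belong to one class: read from left to right, each is a retro-hetero-Diels-Alder loss of carbon dioxide from a 3,6-dihydro-2-pyranone to a diene.

The two structures differ at one position, C4: the 2-furyl member carries a furan ring there, attached through the ring carbon beside the furan oxygen, and the hydrogen member carries a hydrogen atom. Each reactant is a six-membered ring that holds one ring oxygen, a carbonyl carbon, two methylene carbons and one carbon-carbon double bond. Going round the ring from O1, the sequence is C7, the carbonyl carbon; C2, a methylene; C4 and C9, joined by the double bond; and C3, a methylene as well, bonded back to O1. In both members C2-C7 and C3-O1 break, and the drawing shows no bond forming between atoms that were apart. C2-C4 rises to a double bond, C9-C3 rises to a double bond, and C4-C9 drops to a single bond. O1-C7 rises to a double bond, so C7 leaves with O1 and its carbonyl oxygen as carbon dioxide. C4 stands on neither breaking bond; it is bonded to C2, so the varied group sits next to an atom that loses a bond. The other product in each member is the diene, an open chain of C2, C4, C9 and C3, which in the 2-furyl member keeps the furan ring.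

The level and the medium stay the same throughout: B3LYP-D3(BJ)/def2-SVP, in the gas phase; the zero of both barriers is the reactant at its lowest located minimum; the geometries come from B3LYP-D3(BJ)/def2-SVP for both kinds of energy, the harmonic frequencies from the same level; two barriers that lie 1.0 kcal/mol or less apart count as too close to call; a free energy here means 298.15 K and an ideal gas at 1 atm for every molecule.

The 2-furyl member's barrier stands at 37.2 kcal/mol and the hydrogen member's at 40.3 kcal/mol in electronic energy, a gap of 3.1 kcal/mol with the 2-furyl member as the lower.

For the 2-furyl member the barrier in free energy is 36.2 kcal/mol, for the hydrogen member it is 38.5 kcal/mol; the gap is 2.3 kcal/mol, and the lower barrier is the 2-furyl member's.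

From electronic energy to free energy the 2-furyl member's barrier moves by -1.0 kcal/mol and the hydrogen member's by -1.8 kcal/mol; the hydrogen member's barrier less the 2-furyl member's makes a gap of +3.1 kcal/mol before the change and of +2.3 kcal/mol after, a move of 0.8 kcal/mol.

For the 387 pairs counted in this class, which 306 reactions make up, a gap moves by 0.5 kcal/mol in the median where a barrier moves by 2.1 kcal/mol (sizes alone), and by 1.1 kcal/mol or less in eight pairs of ten; counted over the 267 pairs whose gap is called in electronic energy: the same order in free energy in 242, the other order in 1, too close to call in 24; the count takes in this pair too.

When a further pair of the class is taken up, the gap in free energy is usually found within 1.1 kcal/mol of the gap in electronic energy; the barriers themselves move at least twice as far: 2.1 kcal/mol in the median against 0.5 kcal/mol; none of these numbers says how accurate the harmonic treatment is.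

Here the gap moves by 0.8 kcal/mol, which is within the allowance of 1.1 kcal/mol; the 2-furyl member has the lower barrier in electronic energy and in free energy alike: the order holds.

How often such an estimate holds was counted on some computed cases of the class; for further cases it may hold less often.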